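The bonds to be made and broken in `CCOC(=O)[C@H:3]1[CH2:2][C:6](c2ccccc2)=[N:9]1>>CCOC(=O)/[CH:3]=[N:9]/[C:6](c1ccccc1)=[CH2:2]` all lie among the atoms C2, C3, C6 and N9.

As drawn, from left to right, this step is a four-electron ring opening of a 1-azetine.

The reactant is a four-membered ring, closed through C3, C2, C6 and N9 in that sequence. Its ring holds one double bond, C6-N9, and three single bonds, C2-C3, C2-C6 and N9-C3. The product is an open chain running C2, C6, N9, C3, with a double bond at each end of the chain and a single bond in its middle.

Four bonds therefore change as drawn. C2-C3 breaks. C2-C6 rises to a double bond. N9-C3 rises to a double bond. C6-N9 drops to a single bond. No pair of atoms unbonded in the reactant becomes bonded in the product, and of the four bonds, C2-C3 alone is lost.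

The groups at these atoms stay where they are on both sides of the arrow. C3 carries the ethyl ester group, joined through its carbonyl carbon, and one hydrogen. In the reactant C3 is a stereocentre as drawn; in the product the same atom is a doubly bonded carbon with the same two attachments. C2 is a ring methylene group in the reactant and a methylene end in the product, with its two hydrogens and no other substituent. C6 carries the phenyl group and is bonded to both C2 and N9 in both structures. N9 carries no substituent in either structure. The bond that breaks thus joins a methylene carbon to the carbon bearing the ester group, and the phenyl group stands on the ring atom across from C3. Neither structure carries a formal charge.

The transition state of this step has the ester carbonyl group s-trans to the forming N9-C3 double bond. From that saddle point a path leads down to the ring at one end and to the open chain at the other. How far along that path does the saddle point of this step lie?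

Energies are electronic, at B3LYP-D3(BJ)/def2-SVP in the gas phase, counted from the minimum at the reactant end of the path; how far a bond has come means the share made of its change in Wiberg bond order between the path's two ends. This step's barrier is 33.5 kcal/mol and its reaction energy -1.9 kcal/mol. The saddle point has C2-C3 at 2.12 Å (bond order 0.56). At the saddle point the breaking bond has come 45% of its way; its class, 284 steps computed alike, has a median of 46%, with eight of ten from 44% to 50%: this step lies at the lower edge of that span, within a point of its end. Cut in two at their median reaction energy, -6.2 kcal/mol, these steps part so: the more downhill half has its saddle points at a median of 45%, the other half at 47%: in this class the bonds have come less far at the saddle points of the more downhill steps; this step is of the less downhill half. Over 87 classes computed alike the classes' saddle points lie at a median of 27% in the most downhill third of the classes, by their median reaction energies (-107.9 kcal/mol to -31.5 kcal/mol), of 39% in the middle third and of 51% in the third at the uphill end (-9.5 kcal/mol to +39.7 kcal/mol); this step's class, at -6.2 kcal/mol, stands in the last third; for related steps textbooks know this direction, the more downhill the earlier the saddle point, as the Hammond postulate. A next step of this step's class has 4 points to allow for around the class's median: eight of ten or more of its steps keep within that; less far the more downhill that next step is. B3LYP-D3(BJ)/def2-SVP puts this step's reaction energy too low: on the same geometries ωB97M-V/def2-TZVP gives +2.6 kcal/mol. In electronic energy the step is therefore uphill, not downhill. At ωB97M-V/def2-TZVP the median reaction energy for this step's class would be about -1 kcal/mol in place of -6.2 kcal/mol.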